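`C[C:4](=[O:5])[CH:8]=[C:3]=[O:6].FC(F)(F)/[N:9]=[CH:1]/c1ccccc1`

I start with the bonds. O5-C1 has to form and C3-N9 has to form. Those are the two new bonds. C4-C8 rises to a double bond. O5-C4 drops to a single bond. C8-C3 drops to a single bond, and C1-N9 drops to a single bond as well.

I write the whole thing out for the methyl member: `C[C:4](=[O:5])[CH:8]=[C:3]=[O:6].FC(F)(F)/[N:9]=[CH:1]/c1ccccc1>>C[C:4]1=[CH:8][C:3](=[O:6])[N:9](C(F)(F)F)[C@H:1](c2ccccc2)[O:5]1`. The two partners are `C[C:4](=[O:5])[CH:8]=[C:3]=[O:6]` and `FC(F)(F)/[N:9]=[CH:1]/c1ccccc1`. O5 is the oxygen on C4. C3 is the end carbon that carries O6. C1 carries the phenyl ring, and N9 carries the trifluoromethyl group. The product `C[C:4]1=[CH:8][C:3](=[O:6])[N:9](C(F)(F)F)[C@H:1](c2ccccc2)[O:5]1` holds a ring of six atoms. Going round it, I pass O5, C1, N9, C3, C8 and C4.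

Now, what differs? The partner `FC(F)(F)/N=C/c1ccccc1` is the same in all five members. Only the group on C4 varies. C4 is bonded to O5, one of the reacting atoms, and to C8, which is bonded to C3. So the varied group sits right next to one new bond. The other partners are `[O:6]=[C:3]=[CH:8][C:4](=[O:5])C(F)F`, `N#CC[C:4](=[O:5])[CH:8]=[C:3]=[O:6]`, `[O:6]=[C:3]=[CH:8][C:4](=[O:5])F` and `[O:6]=[C:3]=[CH:8][C:4](=[O:5])Cl`. I sort them now. The methyl, difluoromethyl and cyanomethyl members put a carbon on C4. The fluoro and chloro members put a halogen atom on C4. I commit to those two groups and keep them for everything that comes.

Two questions are open. How high is the climb for each member? And which other quantity changes from member to member along with it? I take them one at a time.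

One convention comes in here: unless something else is named, an energy here is an electronic energy at ωB97M-V/def2-TZVP on geometries from B3LYP-D3(BJ)/def2-SVP in the gas phase, and a barrier is counted from the separated molecules. I set two of the carbon members side by side: the barrier in electronic energy above the separated molecules at ωB97M-V/def2-TZVP//B3LYP-D3(BJ)/def2-SVP in the gas phase for the methyl member, 6.5 kcal/mol, is higher than that for the difluoromethyl member, 4.8 kcal/mol. Now the halogen pair: the barrier in electronic energy above the separated molecules at ωB97M-V/def2-TZVP//B3LYP-D3(BJ)/def2-SVP in the gas phase for the fluoro member, 5.4 kcal/mol, and that for the chloro member, 5.8 kcal/mol, are about the same. The third carbon member comes out with a barrier for the cyanomethyl member of 5.7 kcal/mol in electronic energy above the separated molecules at ωB97M-V/def2-TZVP//B3LYP-D3(BJ)/def2-SVP in the gas phase. Across the five, the calculation spans a range of 1.7 kcal/mol between the lowest and the highest value of the barrier in electronic energy above the separated molecules at ωB97M-V/def2-TZVP//B3LYP-D3(BJ)/def2-SVP in the gas phase in the series.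

Next I go to the transition state itself. I fix the terms for it: the charges are IAO charges and the bond orders are of Wiberg's kind, in the IAO basis, at B3LYP-D3(BJ)/def2-SVP. Where on the path does it stand? The transition state is early in all five members.

How far have the new bonds come? The two forming bonds have made 20% of their change in bond order on average at the transition state of the methyl member, and the two forming bonds have made 20% of their change in bond order on average at the transition state of the difluoromethyl member. For the third carbon member, the two forming bonds have made 20% of their change in bond order on average at the transition state of the cyanomethyl member. In the halogen pair, the two forming bonds have made 22% of their change in bond order on average at the transition state of the fluoro member, and the two forming bonds have made 21% of their change in bond order on average at the transition state of the chloro member.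

Now one atom. N9 is one end of the new bond to C3, and it is the same atom in every member. What charge does it carry at the saddle point? In rising order of the charge on N9 at the transition state: the methyl member, -0.31 e; the difluoromethyl member, -0.28 e; the cyanomethyl member, -0.25 e, and the fluoro member, -0.24 e, and the chloro member, -0.23 e, about the same.

Now the reaction energies, group by group. The methyl case comes to a reaction energy of -29.2 kcal/mol in electronic energy between the separate, relaxed molecules of the two sides at ωB97M-V/def2-TZVP//B3LYP-D3(BJ)/def2-SVP in the gas phase for the methyl member. Beside it stands a reaction energy of -28.2 kcal/mol in electronic energy between the separate, relaxed molecules of the two sides at ωB97M-V/def2-TZVP//B3LYP-D3(BJ)/def2-SVP in the gas phase for the difluoromethyl member. Then comes a reaction energy of -27.5 kcal/mol in electronic energy between the separate, relaxed molecules of the two sides at ωB97M-V/def2-TZVP//B3LYP-D3(BJ)/def2-SVP in the gas phase for the cyanomethyl member. With a halogen atom on C4, I read a reaction energy of -15.7 kcal/mol in electronic energy between the separate, relaxed molecules of the two sides at ωB97M-V/def2-TZVP//B3LYP-D3(BJ)/def2-SVP in the gas phase for the fluoro member. The other halogen partner gives a reaction energy of -19.0 kcal/mol in electronic energy between the separate, relaxed molecules of the two sides at ωB97M-V/def2-TZVP//B3LYP-D3(BJ)/def2-SVP in the gas phase for the chloro member.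

How evenly do the bonds change? The carbon group shows a synchronicity of 0.60 at the transition state of the methyl member, a synchronicity of 0.40 at the transition state of the difluoromethyl member and a synchronicity of 0.20 at the transition state of the cyanomethyl member. The halogen group shows a synchronicity of 0.18 at the transition state of the fluoro member and a synchronicity of 0.13 at the transition state of the chloro member.

One thing remains. Which of the two new bonds has come further? I go to the halogen pair: at the transition state of the fluoro member, O5-C1 is less advanced than C3-N9, and at the transition state of the chloro member, C3-N9 is further along than O5-C1. Then I go back to the carbon group: C3-N9 is further along than O5-C1 at the transition state of the cyanomethyl member, and at the transition state of the difluoromethyl member, O5-C1 is less advanced than C3-N9.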